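`[CH2:3]1/C(c2n(-c3ccc(Cl)cc3Cl)nc(C(N[C@H](C)c3ccccc3)=O)c2[CH2:4][N:1]1[C:2]([c:5]1nc[nH]n1)=[O:6])=C\c1ccc(cc1)OC`

Look first at C2-N1, the bond that joins the carbonyl carbon C2 to the ring nitrogen N1, for all the motion in this note happens there. Here is the whole molecule: `[CH2:3]1/C(c2n(-c3ccc(Cl)cc3Cl)nc(C(N[C@H](C)c3ccccc3)=O)c2[CH2:4][N:1]1[C:2]([c:5]1nc[nH]n1)=[O:6])=C\c1ccc(cc1)OC`. N1 sits in a six-membered ring and carries two methylene neighbours, C4 and C3, along with the acyl group.

What happens here is a turn about the bond from carbon to nitrogen of a tertiary amide.

C2 holds the carbonyl oxygen O6 and C5, a carbon of a five-membered triazole ring with one hydrogen on a ring nitrogen. The two methylene groups differ in their surroundings. C4 is attached to a pyrazole fused onto the six-membered ring, and C3 is attached to a ring carbon with an exocyclic double bond to a benzylidene bearing a para methoxy group.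

The energies and structures are those of OrbMol v2, which is a neural network potential.

Further out, the pyrazole carries a phenyl ring with two chlorines on one of its nitrogens, and a secondary amide leading to a chiral phenylethyl group. These groups sit well away from C2-N1.

The drawing leaves several things open. Which methylene faces O6 at each end of the motion? How far does C2-N1 stretch on the way up, and does N1 fold as it goes? Do the carbonyl and the triazole stay still? What does the climb cost?

C4 and C3 trade places: C4 is on the side of O6 before the turn, C3 after the turn. At the saddle point C4 and C3 straddle the carbonyl plane and lean toward O6. The torsion angle O6-C2-N1-C3 reads 64° at the saddle, against about 175° before the turn and about 5° after the turn. The dihedral angle O6-C2-N1-C4 reads -62° at the saddle point, against about -10° before the turn and about -175° after the turn. At the transition state C2-N1 comes to 1.43 Å; it is 1.36 Å before the turn and 1.36 Å after the turn. At the saddle point the total of the bond angles around N1 comes to about 335°; it is 360° before the turn and 360° after the turn. Before the turn C2-O6 is 1.21 Å, at the transition state 1.20 Å, after the turn 1.22 Å. Before the turn C2-C5 is 1.50 Å, at the saddle point 1.49 Å, after the turn 1.50 Å. C2-C5 turns as well on the way.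

Now for the energies.

Gas-phase electronic energy is meant, counted from the starting minimum, except where stated.

The motion has a 17.2 kcal/mol barrier in electronic energy and a barrier of 16.9 kcal/mol in free energy (298 K, one atmosphere, Grimme's treatment of low modes).

The barrier belongs to a single initial conformer.

The step ends 2.2 kcal/mol above its start in electronic energy. The same profile gives 15.0 kcal/mol in electronic energy for the reverse step.

Just one of the two paths over the top was computed.

The free energy of the step at 298 K comes to 1.4 kcal/mol.

OrbMol v2 was built to copy ωB97M-V/def2-TZVPD.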